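`C[C:8](=O)[O:1]/[CH:7]=[N:6]/c1ccc(F)cc1`

N6-C8 forms and O1-C8 breaks in the reaction `C[C:8](=O)[O:1]/[CH:7]=[N:6]/c1ccc(F)cc1>>C[C:8](=O)[N:6](c1ccc(F)cc1)[CH:7]=[O:1]`. The step drawn here, read from left to right, is a Mumm rearrangement. In the reactant `C[C:8](=O)[O:1]/[CH:7]=[N:6]/c1ccc(F)cc1`, O1 links two carbons. C8 is the carbonyl carbon of an acetyl group, bearing a methyl group and a doubly bonded oxygen besides O1. C7 carries one hydrogen and is doubly bonded to N6, and N6 also holds a phenyl ring with fluorine para to it. N6 has no bond to C8 in this structure. In the product `C[C:8](=O)[N:6]([CH:7]=[O:1])c1ccc(F)cc1`, N6 is bonded to three carbons: C8, C7 and a carbon of the aryl ring. C7 is a formyl carbon, with O1 as its carbonyl oxygen and one hydrogen. The product is an imide, with two acyl groups on one nitrogen. C8 passes from O1 to N6. C7-N6 drops to a single bond and C7-O1 rises to a double bond. Each barrier stands above the reactant at its lowest located minimum; a solvent model enters by single points alone, on the geometries optimised in the gas phase; one level serves throughout, B3LYP-D3(BJ)/def2-SVP, and the energies are electronic. The barrier of this step is 22.2 kcal/mol in a conductor-like polarizable continuum model of acetonitrile, 21.4 kcal/mol in the SMD (solvation model based on density) continuum model of acetonitrile: a change of -0.8 kcal/mol. In the class as counted, 155 steps, the median of the shifts is -0.5 kcal/mol, and -0.8 kcal/mol to -0.3 kcal/mol is the span of eight in ten; this step is one of the counted; it lies at the lower edge of that span. Where a further step of this class comes in, to get the barrier in the SMD model of acetonitrile, take 0.5 kcal/mol off the one in the conductor-like model of acetonitrile, the margin being 0.3 kcal/mol, the farthest that the span runs from its median; no error of a continuum model is in that margin, only the spread of the shift; at 0.3 kcal/mol the margin is over half of the median's 0.5 kcal/mol: the rule says which way the barrier shifts rather than how far. Carried out on this step, the rule gives 22.2 kcal/mol less 0.5 kcal/mol, that is 21.7 kcal/mol; in the SMD model of acetonitrile the calculation finds 21.4 kcal/mol; the gap, 0.3 kcal/mol, lies inside the margin; had nothing been taken off, 0.8 kcal/mol would lie between the two.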